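Let us read off the groups on the reacting atoms in `C(/c1coc2c(cc(cc2)Br)c1=O)=N\c1c([c:3]cc(C)c1)OC[CH:7]=[CH2:4]>>o1c2c(c(=O)c(/C=N/c3c4[c:3](cc(C)c3)[CH2:4][CH:7]CO4)c1)cc(cc2)Br`. On the left, C3 is a ring carbon with an open valence, and it sits next to the ring carbon that carries the ether oxygen. That oxygen holds the allyl group: C4 is its terminal methylene, and C7 is the inner alkene carbon. The imine group stands on the ring on the far side of the oxygen-bearing carbon. One bond forms, C4-C3, and C4-C7 becomes single. In the product, C7 carries the open valence.

As drawn, the step is a closure of a six-membered ring by an aryl radical at an allyl group.

The forecaster reasoned that an aryl radical unstabilised by the arene would give up a great deal of energy on trading an alkene pi bond for a strong carbon-carbon bond. It expected an early transition state with a low barrier. The forecaster judged the tether to be the limiting factor. Bending it to bring C4 to the radical lobe should add some cost. Partial loss of the ether oxygen's conjugation with the ring should add more. Freezing the rotors of the allyl chain should add a free-energy charge on top. The imine and the bromine-bearing ring system should act only as spectators. It expected the forming C4-C3 bond to stay long at that early transition state, and the tether should pull it a bit tighter than in an intermolecular addition.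

Now the saddle point. The optimised structure shows C4-C3 measuring 2.32 Å in the transition state. For the alkene bond, we set three pictures side by side: C4-C7 at 1.32 Å at the reactant end, C4-C7 at 1.34 Å at the transition state and C4-C7 at 1.48 Å at the product end of the path. On the length of the new bond, the blind guess of 2.27 Å for C4-C3 in the transition structure lay 0.05 Å too short.

What is the barrier?

The coordinates and energies stem from OrbMol v2, a neural network potential. The scale is gas-phase free energy (low modes after Grimme, 298 K, 1 atm), from the reactant-side minimum.

The calculation puts the step at a barrier of 8.2 kcal/mol. The blind forecast of 8.5 kcal/mol for the barrier came out 0.3 kcal/mol too high. A single initial conformer lies behind the barrier.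

And where does the step finish? We arrive at a -36.4 kcal/mol reaction energy between the minima at either end, and the product structure has C4-C3 at 1.51 Å at the path's end. The potential aims to copy ωB97M-V in def2-TZVPD.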